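How far along its path does the saddle point of this step lie, and how does that stand among steps of its kind?

Start with what has to be made and broken in `COC(C)(C)[CH:4]=[O+:9][BH3-:6]>>COC(C)(C)[CH2:4][O:9][BH2:6]`: the new bond is H6-C4, and the bond that is lost is B6-H6. One bond forms, one bond breaks, and H6 is the atom they share.

Now read the two ends slowly. The reactant is `[BH3-:6][O+:9]=[CH:4]C(C)(C)OC`. Its boron, B6, carries three hydrogens, H6 among them, and a single bond to O9. O9 stands between B6 and C4, with a double bond to C4. The formal charges sit on this pair of atoms: plus on O9, minus on B6. The product is `[BH2:6][O:9][CH2:4]C(C)(C)OC`. Here B6 holds two hydrogens, C4 holds two hydrogens, and O9 joins them through two single bonds. The two formal charges of the reactant are gone.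

As drawn, from left to right, this step is a hydride shift from boron to carbon in the Lewis adduct of a borane and a carbonyl compound.

Let us take the reacting atoms one at a time, looking at what each one bears. In the reactant, C4 is the carbon of the double bond to O9, and it holds one hydrogen and one carbon substituent. That neighbouring carbon carries two methyl groups and a methoxy group, and it has no hydrogen of its own. The methoxy oxygen therefore stands two bonds away from C4. B6 bears nothing but its hydrogens and O9. O9 bears nothing beyond B6 and C4.

Next, follow H6. It starts on B6 and ends on C4, and both of these atoms are bonded to O9 at each end of the step. H6 thus passes from one neighbour of O9 to the other. At C4 the change is plain to read: C4-O9 drops to a single bond, and C4 becomes a methylene carbon holding the former H6 beside its original hydrogen. B6-O9 is drawn single on both sides. The two methyl groups and the methoxy group are drawn alike in both structures. Every atom of the reactant reappears in the product: one molecule goes in, one molecule comes out, and nothing is picked up or lost on the way.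

At B3LYP-D3(BJ)/def2-SVP in the gas phase: electronic energies, counted from the minimum at the reactant end of the path; a bond's progress is the share made of its change in Wiberg bond order between the path's two ends. The barrier comes to 14.7 kcal/mol, the reaction energy to -38.0 kcal/mol. The saddle point in numbers: H6-C4 2.07 Å (bond order 0.07) and B6-H6 1.25 Å (bond order 0.86). The 238 steps of its class, computed alike, have a median of 9% for how far the two forming and breaking bonds have come at the saddle point, and eight of ten lie between 5% and 13%; here it is 8% on the mean: this step lies inside that span. Of these steps the half with a reaction energy of -37.7 kcal/mol or under has its saddle points at a median of 11%, the other half at 8%: 3 points apart, the more downhill half the further along, but step by step the tie is weak (a correlation of -0.25 between reaction energy and progress; short of -0.50): in this class the two halves do not part clearly; this step is of the more downhill half. Three classes computed alike, in the order of their median reaction energies, each with that median and with the median of how far the bonds have come at its saddle points: this step's class, 238 steps: -37.7 kcal/mol, 9%; a [3,3]-sigmatropic rearrangement of an allylic imidate to an amide (the Overman type), 221 steps: -20.4 kcal/mol, 44%; an electrocyclic ring opening of a cyclobutenone to a vinylketene, 709 steps: -1.0 kcal/mol, 59%. On a next step of this step's class allow for 4 points to either side of the class's median: eight of ten or more of its steps lie within that.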